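Question: for the step `C[CH:8]1C[C:7](O)=[N:2][C:9]1=O>>C[CH:8]1C[C:7]1(O)[N:2]=[C:9]=O`, what barrier does the calculation give at each level of theory, and how far do the numbers differ from level to level?

The bond C8-C7 has to be made and the bond C8-C9 has to be broken; in the same step C9-N2 gains double-bond character and C7-N2 drops to a single bond. The reactant is a five-membered ring of N2, C7, a methylene carbon, C8 and C9. C8 carries a methyl group, C7 a hydroxyl group and C9 a carbonyl oxygen. In the product, C8, C7 and the methylene carbon close a three-membered ring. C7 now carries the hydroxyl group and N2, and C9 is bonded to N2 and its oxygen alone, by two double bonds. At the saddle point the reacting atoms C8, C7, N2 and C9 form a ring of four atoms.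

The saddle point and the minima on both sides were optimised at B3LYP-D3(BJ)/def2-SVP in gas phase; the other levels are single points on those structures. Three questions are open. How high is the saddle point above the reactant minimum? What separates the minima at the two ends of the path? How far do these numbers differ when the level changes and the structures stay as they are?

Unless something else is named, an energy here is an electronic energy at B3LYP-D3(BJ)/def2-SVP in the gas phase, and a barrier is counted from the minimum at the reactant end of the path. The step has to cross a 71.2 kcal/mol barrier in electronic energy above the minimum at the reactant end of the path at B3LYP-D3(BJ)/def2-SVP in the gas phase. Between the two ends the calculation finds a reaction energy of 29.8 kcal/mol in electronic energy between the minima at the two ends of the path at B3LYP-D3(BJ)/def2-SVP in the gas phase.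

A first single point comes next. This single point yields a 71.3 kcal/mol barrier in electronic energy above the minimum at the reactant end of the path at B3LYP/def2-SVP//B3LYP-D3(BJ)/def2-SVP in the gas phase. For the two ends of the path it gives a reaction energy of 28.8 kcal/mol in electronic energy between the minima at the two ends of the path at B3LYP/def2-SVP//B3LYP-D3(BJ)/def2-SVP in the gas phase. Going from B3LYP-D3(BJ)/def2-SVP to B3LYP/def2-SVP//B3LYP-D3(BJ)/def2-SVP, in electronic energy in the gas phase, moves the barrier, counted from the minimum at the reactant end of the path, by 0.1 kcal/mol, which counts as about the same.

A second single point remains. Here the step has a 72.0 kcal/mol barrier in electronic energy above the minimum at the reactant end of the path at ωB97M-V/def2-TZVP//B3LYP-D3(BJ)/def2-SVP in the gas phase. The two ends are separated by a reaction energy of 32.4 kcal/mol in electronic energy between the minima at the two ends of the path at ωB97M-V/def2-TZVP//B3LYP-D3(BJ)/def2-SVP in the gas phase. Going from B3LYP-D3(BJ)/def2-SVP to ωB97M-V/def2-TZVP//B3LYP-D3(BJ)/def2-SVP, in electronic energy in the gas phase, moves the barrier, counted from the minimum at the reactant end of the path, by 0.9 kcal/mol, which counts as about the same.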